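`C[N+:5](=[CH2:1])[N-:8]C(=O)C(F)(F)F.CO[C:2](C)=[CH2:3]>>CO[C@@:2]1(C)[CH2:1][N:5](C)[N:8](C(=O)C(F)(F)F)[CH2:3]1`

`C[N+:5](=[CH2:1])[N-:8]C(=O)C(F)(F)F.C[C:2](CO)=[CH2:3]>>C[N:5]1[CH2:1][C@@:2](C)(CO)[CH2:3][N:8]1C(=O)C(F)(F)F`

As drawn, from left to right, either reaction is a 1,3-dipolar cycloaddition of an azomethine imine to an alkene.

What stays the same in both: the dipole. It has a methylene carbon, C1, double-bonded to N5. N5 carries a methyl group and a formal positive charge and is bonded to N8, which carries a formal negative charge and a trifluoroacetyl group. The alkene has the same frame in both as well: a terminal methylene, C3, double-bonded to C2, with a methyl group on C2.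

The bond changes are also shared. Two bonds form: C1-C2 and N8-C3. No bond breaks outright as drawn. C1-N5 drops to a single bond, C2-C3 drops to a single bond, and the drawn product has no formal charge on N5 or N8.

The one change is the second group on C2. The methoxy member has a methoxy group there, attached through its oxygen. The hydroxymethyl member has a hydroxymethyl group there, attached through its carbon, and the hydroxyl oxygen is bonded to that carbon. In both members the varied group sits directly on C2, an atom that takes on a new bond in C1-C2.

Each product is a saturated five-membered ring with two adjacent nitrogens and three carbons. The ring runs N5, C1, C2, C3, N8 and back to N5. N5 keeps its methyl group, N8 keeps its trifluoroacetyl group, and C2 bears the methyl group and the varied group.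

For either member a barrier is the height above the separated molecules; the energies in both media rest on the geometries optimised in the gas phase; every barrier below is an electronic energy at B3LYP-D3(BJ)/def2-SVP; which barrier is the lower is said only for gaps over 1.0 kcal/mol.

The methoxy member's barrier stands at 13.2 kcal/mol and the hydroxymethyl member's at 6.0 kcal/mol in the gas phase: the hydroxymethyl member has the lower barrier, by 7.2 kcal/mol.

The methoxy member comes to a barrier of 16.8 kcal/mol in a conductor-like polarizable continuum model of acetonitrile, the hydroxymethyl member to one of 10.1 kcal/mol; the gap is 6.7 kcal/mol, and the lower barrier is the hydroxymethyl member's.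

The methoxy member's barrier moves by +3.6 kcal/mol from the gas phase to the conductor-like model of acetonitrile, the hydroxymethyl member's by +4.1 kcal/mol; the gap, the hydroxymethyl member's barrier less the methoxy member's, goes from -7.2 kcal/mol to -6.7 kcal/mol: a move of 0.5 kcal/mol.

For the 66 pairs counted in this class, which 96 reactions make up, the median size of a barrier's move is 4.0 kcal/mol, that of a gap's move 0.7 kcal/mol; 1.5 kcal/mol or less is the move of eight gaps in ten; 42 of the pairs have a gap that is called in the gas phase: in the conductor-like model of acetonitrile the order is kept in 37 of these, turned round in none and too close to call in 5; the count takes in this pair too.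

When a further pair of the class is taken up, take the gap in the gas phase as the estimate of the gap in the conductor-like model of acetonitrile, usually to within 1.5 kcal/mol; a barrier by itself moves by 4.0 kcal/mol in the median, at least twice as far as a gap (0.7 kcal/mol); how true the continuum model is lies outside these numbers.

This pair's own move of the gap, 0.5 kcal/mol, lies within the 1.5 kcal/mol that covers eight cases of ten; the hydroxymethyl member has the lower barrier in the gas phase and in the conductor-like model of acetonitrile alike: the order holds.

How often such an estimate holds was counted on some computed cases of the class; for further cases it may hold less often.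

Outside that comparison, on the same geometries, the more reliable ωB97M-V/def2-TZVP gives gas-phase barriers of 20.2 kcal/mol for the methoxy member and 14.3 kcal/mol for the hydroxymethyl member.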